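`COC(=O)C[Se:4]C.C1CC1[C:6](=[O:9])[O:7][OH:5]`

Se4 carries a methyl group and a methylene group, and that methylene group leads on to a methyl ester. In the other molecule, O5 bears H5 and is bonded to O7. O7 is bonded to the carbonyl carbon C6, which also holds O9 and a cyclopropyl group.

The reaction is `COC(=O)C[Se:4]C.C1CC1[C:6](=[O:9])[O:7][OH:5]>>COC(=O)C[Se@@:4](C)=[O:5].C1CC1[C:6]([OH:9])=[O:7]`. As drawn, from left to right, this step is an oxidation of a selenide to the selenoxide by a peracid.

Which bonds change? Two bonds form, Se4-O5 and H5-O9, and two break, O5-H5 and O5-O7. In the drawing, O7-C6 rises to a double bond and C6-O9 drops to a single bond.

How high is the saddle point between these two ends, and is that height one number or several? A convention comes first: unless something else is named, an energy here is an electronic energy at ωB97M-V/def2-TZVP on geometries from B3LYP-D3(BJ)/def2-SVP in the gas phase and a barrier is counted from the separated molecules. On this footing the step has a 14.6 kcal/mol barrier above the separated molecules, in electronic energy at ωB97M-V/def2-TZVP//B3LYP-D3(BJ)/def2-SVP in the gas phase.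

What happens once zero-point energy enters? The calculation then gives a 14.3 kcal/mol barrier above the separated molecules, in electronic energy with zero-point energy at ωB97M-V/def2-TZVP//B3LYP-D3(BJ)/def2-SVP in the gas phase. Going from electronic energy to electronic energy with zero-point energy at B3LYP-D3(BJ)/def2-SVP in the gas phase moves the barrier, counted from the separated molecules, by 0.3 kcal/mol: the two values count as about the same.

And what of enthalpy? Next comes a 14.4 kcal/mol barrier above the separated molecules, in enthalpy at ωB97M-V/def2-TZVP//B3LYP-D3(BJ)/def2-SVP in the gas phase. Going from electronic energy to enthalpy at B3LYP-D3(BJ)/def2-SVP in the gas phase moves the barrier, counted from the separated molecules, by 0.2 kcal/mol: the two values count as about the same.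

What does free energy make of the same saddle point? This barrier is the difference in thermodynamic potential between the saddle point and the starting molecules, at a chosen temperature and standard state, and it is the quantity that enters a rate constant. For this step the computed value is a 26.2 kcal/mol barrier above the separated molecules, in free energy (harmonic, 1 atm) at ωB97M-V/def2-TZVP//B3LYP-D3(BJ)/def2-SVP in the gas phase. Going from electronic energy to free energy (harmonic, 1 atm) at B3LYP-D3(BJ)/def2-SVP in the gas phase raises the barrier, counted from the separated molecules, by 11.6 kcal/mol.

Does the treatment of the low modes matter? Handling them after Grimme gives a 27.6 kcal/mol barrier above the separated molecules, in free energy (low modes after Grimme, 1 atm) at ωB97M-V/def2-TZVP//B3LYP-D3(BJ)/def2-SVP in the gas phase.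

The standard state is the next question. What becomes of each figure when the reference moves from a pressure to a concentration? With harmonic modes the step has a 24.3 kcal/mol barrier above the separated molecules, in free energy (harmonic, 1 M) at ωB97M-V/def2-TZVP//B3LYP-D3(BJ)/def2-SVP in the gas phase. With the low modes after Grimme it has a 25.7 kcal/mol barrier above the separated molecules, in free energy (low modes after Grimme, 1 M) at ωB97M-V/def2-TZVP//B3LYP-D3(BJ)/def2-SVP in the gas phase.

Where does the step lead once the saddle point is passed? The path has a -37.1 kcal/mol reaction energy between the minima at the two ends of the path, in electronic energy at B3LYP-D3(BJ)/def2-SVP in the gas phase. The step has a -39.4 kcal/mol reaction energy between the minima at the two ends of the path, in electronic energy at ωB97M-V/def2-TZVP//B3LYP-D3(BJ)/def2-SVP in the gas phase.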